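Let us put the two molecules on the board and look at what sits on the atoms that will react. We start with the isopropoxy member, where the dipole is `[CH2:9]=[NH+:6][CH2-:8]` and the alkene is `CC(C)O[CH:7]=[C:4](C)C`. The dipole has a nitrogen, N6, in the middle, and it carries one hydrogen. On either side of N6 we find a methylene end: C9 is drawn with a double bond to N6, and C8 is drawn with a single bond to N6 and the formal negative charge. On the alkene, C4 carries two methyl groups and C7 carries one hydrogen and the group that varies, here an isopropoxy group joined through its oxygen.

The dipole stays the same in all four members. Only the alkene changes, and only at C7. The dimethylcarbamoyl member has `CN(C)C(=O)[CH:7]=[C:4](C)C`, with a carbonyl carbon on C7, and that carbon also bears a nitrogen with two methyl groups. The cyclopropyl member has `C[C:4](C)=[CH:7]C1CC1` and the cyclobutyl member has `C[C:4](C)=[CH:7]C1CCC1`, and in both of these a ring carbon sits on C7. The ring has three carbons in cyclopropyl and four in cyclobutyl. We can now group the members by the atom that is joined to C7: an oxygen in one, a carbonyl carbon in one, a ring carbon in two.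

Now let us draw the whole change for our first member: `[CH2:9]=[NH+:6][CH2-:8].CC(C)O[CH:7]=[C:4](C)C>>CC(C)O[C@@H:7]1[CH2:8][NH:6][CH2:9][C:4]1(C)C`. Two bonds form, C9-C4 and C8-C7, and this holds for every member. C4-C7 drops to a single bond, and C9-N6 drops to a single bond. At the transition state the reacting atoms C9, N6, C8, C7 and C4 form a ring of five atoms, and the product keeps that ring with a hydrogen on N6. The group that varies therefore stands directly on a carbon that takes a new bond, and C8 is the dipole end that reaches that carbon. C4, with its two methyl groups, receives C9 in all four members.

What might the drawings alone lead us to? The forecaster reasoned that the dipole was a nucleophile and that the barrier should depend on how electron-poor the alkene was at C7. The forecaster expected that the dimethylcarbamoyl member would have the lowest barrier because its carbonyl group should lower the alkene's empty orbital and polarize C7. The forecaster reasoned that the bent bonds of the cyclopropyl ring would conjugate with the alkene and spread the charge building at C7. It thought that cyclobutyl would lack this and would act as a plain alkyl group, so cyclopropyl should sit below cyclobutyl. The forecaster argued that the oxygen lone pair would raise the empty orbital and push electron density onto C7, though that last point is probably mistaken, since in an enol ether the density goes mainly to the far carbon, here C4. On the forecaster's reasoning, the mismatch with the dipole should give the isopropoxy member the highest barrier of the four.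

Time to bring in energies. The setting, unless another is named: electronic energy, ωB97M-V/def2-TZVP//B3LYP-D3(BJ)/def2-SVP, the gas phase, with a barrier measured from the separated molecules. The blind forecast that the barriers would rise in the order the dimethylcarbamoyl member, the cyclopropyl member, the cyclobutyl member and the isopropoxy member does not hold: in rising order of the barrier in electronic energy above the separated molecules at ωB97M-V/def2-TZVP//B3LYP-D3(BJ)/def2-SVP in the gas phase: the dimethylcarbamoyl member, -5.2 kcal/mol; the cyclobutyl member, 3.1 kcal/mol; the cyclopropyl member, 4.6 kcal/mol, and the isopropoxy member, 4.7 kcal/mol, about the same. The calculation puts the spread at a range of 9.9 kcal/mol between the lowest and the highest value of the barrier in electronic energy above the separated molecules at ωB97M-V/def2-TZVP//B3LYP-D3(BJ)/def2-SVP in the gas phase in the series. Its counterpart from the geometry calculations is a range of 11.4 kcal/mol between the lowest and the highest value of the barrier in electronic energy above the separated molecules at B3LYP-D3(BJ)/def2-SVP in the gas phase in the series.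

With the barriers on the board, we can go through other quantities one at a time and set each beside them. We begin with the overall energy of the change. In rising order of the reaction energy in electronic energy between the separate, relaxed molecules of the two sides at ωB97M-V/def2-TZVP//B3LYP-D3(BJ)/def2-SVP in the gas phase: the dimethylcarbamoyl member, -72.0 kcal/mol, and the cyclobutyl member, -71.5 kcal/mol, and the cyclopropyl member, -71.0 kcal/mol, about the same; the isopropoxy member, -69.6 kcal/mol.

Next we turn to the transition states, and we need two terms for them: by bond order is meant the Wiberg bond order in the IAO basis, by charge the IAO charge, at B3LYP-D3(BJ)/def2-SVP. The transition state is early in all four members. Take C8-C7, the new bond at the carbon that bears the group: in rising order of the share of its change in bond order that C8-C7 has made at the transition state: the dimethylcarbamoyl member, 15%; the cyclobutyl member, 25%, and the cyclopropyl member, 25%, and the isopropoxy member, 27%, about the same. Now the new bond at the carbon with the two methyl groups. Here C9-C4 has made 27% of its change in bond order at the transition state of the dimethylcarbamoyl member, and C9-C4 has made 28% of its change in bond order at the transition state of the isopropoxy member. For the two ring members, C9-C4 has made 25% of its change in bond order at the transition state of the cyclobutyl member, and C9-C4 has made 25% of its change in bond order at the transition state of the cyclopropyl member. We can also compare the two new bonds within a member. At the transition state of the isopropoxy member, C9-C4 and C8-C7 are about equally far along. In the two ring members the picture on the board reads alike: at the transition state of the cyclobutyl member, C8-C7 and C9-C4 are about equally far along, and C8-C7 and C9-C4 are about equally far along at the transition state of the cyclopropyl member.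

Now for the charges, beginning with the dipole ends. On C9 the calculation has C9 with a charge of -0.28 e at the transition state of the dimethylcarbamoyl member and C9 with a charge of -0.28 e at the transition state of the isopropoxy member. The ring members show C9 with a charge of -0.30 e at the transition state of the cyclobutyl member and C9 with a charge of -0.30 e at the transition state of the cyclopropyl member. At the other dipole end, in rising order of the charge on C8 at the transition state: the isopropoxy member, -0.32 e; the cyclobutyl member, -0.29 e, and the cyclopropyl member, -0.29 e, and the dimethylcarbamoyl member, -0.28 e, about the same.

We cross over to the alkene carbons, beginning at C4. In rising order of the charge on C4 at the transition state: the isopropoxy member, -0.04 e; the cyclobutyl member, 0.00 e, and the cyclopropyl member, 0.00 e, about the same; the dimethylcarbamoyl member, 0.06 e. Does the charge on C4 go along with the barrier here?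

Among the four members, in every pair that differs in both, the lower barrier in electronic energy above the separated molecules at ωB97M-V/def2-TZVP//B3LYP-D3(BJ)/def2-SVP in the gas phase goes with the more positive charge on C4 at the transition state; in one further pair the barrier differs though that charge does not.

Then on to C7, the carbon that bears the group. In rising order of the charge on C7 at the transition state: the dimethylcarbamoyl member, -0.27 e; the cyclobutyl member, -0.17 e, and the cyclopropyl member, -0.17 e, about the same; the isopropoxy member, 0.02 e. Does the charge on C7 go along with the barrier here?

Among the four members, in every pair that differs in both, the lower barrier in electronic energy above the separated molecules at ωB97M-V/def2-TZVP//B3LYP-D3(BJ)/def2-SVP in the gas phase goes with the more negative charge on C7 at the transition state; in one further pair the barrier differs though that charge does not.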